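The bonds to be made and broken stand in the drawn reaction `CC(=O)O[c:8]1nc[cH:2][n:4][n:1]1.CS[C:6]#[CH:7]>>CS[c:6]1[c:8](OC(C)=O)nc[cH:2][cH:7]1.[N:4]#[N:1]`: C8-C6 and C2-C7 form, C8-N1 and N4-C2 break.

What does this do to the skeleton? The six-membered ring of `CC(=O)O[c:8]1nc[cH:2][n:4][n:1]1` holds C8, which carries the acetate oxygen, and the neighbouring atoms N1 and N4. The alkyne `[CH:7]#[C:6]SC` brings C6, which carries the sulfur, and the terminal C7. C2 and C7 each keep their hydrogen. The ring nitrogen between C8 and the unlabelled ring carbon stays in place. C6 and C7 enter the ring, N1 and N4 leave it as `N#N`, and `CS[c:6]1[cH:7][cH:2]cn[c:8]1OC(C)=O` again has a six-membered ring, with the acetate and the sulfur on neighbouring carbons, C8 and C6.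

Does the path stop anywhere between these two sides?

As drawn, from left to right, this step is a Diels-Alder reaction of a triazine or pyridazine with an alkyne in which dinitrogen leaves in the same kinetic step. From the saddle point the path followed at this level leads down to the aromatic ring and dinitrogen and passes the bicyclic adduct's geometry without stopping at a minimum.

How high is the saddle point, then, and what energy separates the two sides? The saddle point and the minima on both sides were optimised at B3LYP-D3(BJ)/def2-SVP. The setting, unless another is named: electronic energy, B3LYP-D3(BJ)/def2-SVP, the gas phase, with a barrier measured from the separated molecules. The calculation places the saddle point at a barrier of 17.1 kcal/mol at B3LYP-D3(BJ)/def2-SVP in the gas phase, in electronic energy, above the separated molecules. The whole step comes with a reaction energy of -101.3 kcal/mol at B3LYP-D3(BJ)/def2-SVP in the gas phase, in electronic energy, between the separate, relaxed molecules of the two sides.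

What do those optimised structures give when the basis set alone is exchanged? A single point on each of them leads to a barrier of 16.4 kcal/mol at B3LYP-D3(BJ)/6-31G(d)//B3LYP-D3(BJ)/def2-SVP in the gas phase, in electronic energy, above the separated molecules. For the whole step, the same single points yield a reaction energy of -101.8 kcal/mol at B3LYP-D3(BJ)/6-31G(d)//B3LYP-D3(BJ)/def2-SVP in the gas phase, in electronic energy, between the separate, relaxed molecules of the two sides. In electronic energy in the gas phase, the change from B3LYP-D3(BJ)/def2-SVP to B3LYP-D3(BJ)/6-31G(d)//B3LYP-D3(BJ)/def2-SVP moves the barrier, counted from the separated molecules, by 0.7 kcal/mol: the two values count as about the same.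

The last question concerns the functional: what do these structures give when the basis set stays as it was and the functional is exchanged? The saddle point now stands at a barrier of 22.9 kcal/mol at ωB97X-D/def2-SVP//B3LYP-D3(BJ)/def2-SVP in the gas phase, in electronic energy, above the separated molecules. Between the two sides lies a reaction energy of -102.5 kcal/mol at ωB97X-D/def2-SVP//B3LYP-D3(BJ)/def2-SVP in the gas phase, in electronic energy, between the separate, relaxed molecules of the two sides. In electronic energy in the gas phase, the change from B3LYP-D3(BJ)/def2-SVP to ωB97X-D/def2-SVP//B3LYP-D3(BJ)/def2-SVP raises the barrier, counted from the separated molecules, by 5.8 kcal/mol.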